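`C[C@:6]12[C@H](C(N)=O)C[C@H:9]([N:7]=[N:5]1)[N:8]=[N:1]2`

A: C6 carries a methyl group and C9 a single hydrogen. The ring carbon next to C6 carries the carboxamide group, and next to C9 sits a methylene group. The step as drawn is `C[C@:6]12[C@H](C(N)=O)C[C@H:9]([N:7]=[N:5]1)[N:8]=[N:1]2>>C[C:6]1=[N:5][N:7]=[CH:9]C[C@H]1C(N)=O.[N:8]#[N:1]`.

B: What joins C6 to C9 in the reactant?

A: Three bridges of two atoms each. N5 and N7 form one, joined by a double bond. N1 and N8 form the second, also joined by a double bond. The carboxamide carbon and the methylene carbon form the third. Any two of the bridges close a six-membered ring.

B: And which of these goes?

A: The bridge of N1 and N8 leaves. C6-N1 breaks and N8-C9 breaks, while N1-N8 rises to a triple bond. C6-N5 and C9-N7 each rise to a double bond, and N7-N5 drops to a single bond. The organic product `CC1=NN=CC[C@H]1C(N)=O` is a six-membered ring, and the other product is `N#N`.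

B: So the methyl group stays on C6 and C9 keeps its hydrogen?

A: Yes. The carboxamide group also stays on its ring carbon, and N5 and N7 end up joined by a single bond between two carbon-nitrogen double bonds.

A: The step drawn here, read from left to right, is a retro-Diels-Alder loss of dinitrogen from the bicyclic adduct of an azine and an alkene.

B: What would one have expected from the structures alone, with no numbers in hand?

A: The forecaster reasoned that the electrons would move around a cyclic array. It expected a single transition state and a path in one stage, with no discrete intermediate.

B: C6 and C9 differ, though. What would that do to the two breaking bonds?

A: The forecaster thought that C6-N1 would be weaker from the start. The forecaster reasoned that the fully substituted C6 would support partial radical or positive character better than C9. It expected C6-N1 to change before N8-C9 along the path.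

B: And the position of the transition state, and its height?

A: The forecaster reasoned that the strong nitrogen triple bond would supply a very large driving force. It expected so strongly exothermic a step to have an early transition state and a low barrier.

B: Then let us follow the path. What conventions apply?

A: From here on, energies are given in electronic energy at B3LYP-D3(BJ)/def2-SVP in the gas phase, unless something else is named, and a barrier is counted from the minimum at the reactant end of the path. By bond order is meant the Wiberg bond order in the IAO basis, by charge the IAO charge.

B: Start with the two bonds that break. Where do they stand on the way up?

A: At 25% of the stretch of the path in which the bonds change the electronic energy at B3LYP-D3(BJ)/def2-SVP in the gas phase is 8.9 kcal/mol above the minimum at the reactant end of the path, with C6-N1 at 1.79 Å (bond order 0.60), N8-C9 at 1.76 Å (0.63).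

B: Where does the top of the climb lie, and how high is it?

A: The transition state lies at 30% of the stretch of the path in which the bonds change. The calculation finds a barrier in electronic energy above the minimum at the reactant end of the path at B3LYP-D3(BJ)/def2-SVP in the gas phase that comes to 9.2 kcal/mol. Beside it stands a barrier in electronic energy above the minimum at the reactant end of the path at ωB97M-V/def2-TZVP//B3LYP-D3(BJ)/def2-SVP in the gas phase that comes to 11.7 kcal/mol. On the height of the barrier, the blind forecast of 13.0 kcal/mol for the barrier in electronic energy above the minimum at the reactant end of the path at B3LYP-D3(BJ)/def2-SVP in the gas phase lies 3.8 kcal/mol over the calculated value.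

B: What of the position on the path?

A: The blind forecast that the transition state would be early does not hold: judged by how far the bond changes have come, the transition state is central.

B: Do C6-N1 and N8-C9 change one after the other?

A: C6-N1 reaches half of its change at 34% of the stretch of the path in which the bonds change, and N8-C9 reaches half of its change at 35% of that stretch. At the transition state, C6-N1 and N8-C9 are about equally far along. The blind forecast that C6-N1 would change before N8-C9 along the path does not hold: along the path C6-N1 and N8-C9 change together.

B: And the shape of the path as a whole?

A: The forecast that the path would run in one stage holds: the path runs in one stage.

B: Past the saddle point, what remains of the two bonds?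

A: At 77% of the stretch of the path in which the bonds change the electronic energy at B3LYP-D3(BJ)/def2-SVP in the gas phase is 11.3 kcal/mol below the minimum at the reactant end of the path, with C6-N1 at 2.25 Å (bond order 0.10), N8-C9 at 2.29 Å (0.10). The point at 77% of that stretch is not the path's end: its energy stands 24.3 kcal/mol above the minimum at the product end of the path. For the step as drawn, the calculation arrives at a reaction energy of -35.6 kcal/mol in electronic energy between the minima at the two ends of the path at B3LYP-D3(BJ)/def2-SVP in the gas phase.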